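Look with me at the step as drawn: `FC(F)(F)Oc1cn[c:6]([N:2]=[N+:8]=[N-:3])[n:5]c1>>FC(F)(F)Oc1cn[c:6]2[n:2][n:8][n:3][n:5]2c1`. Start on the left, with what sits where. The ring is six-membered and carries two nitrogens. You can find C6 between those two ring nitrogens, and N5 is one of them. On C6 hangs the azide group, a chain of three nitrogens: N2 is the atom joined to C6, N8 stands in the middle, and N3 is the terminal atom. As drawn, N8 carries a formal plus charge and N3 a formal minus charge. The trifluoromethoxy group stands on the ring carbon opposite C6, joined through its oxygen.

Which atoms react? Compare the two sides. On the right N3 is bonded to N5, and on the left it is not, so N5-N3 forms. That is the one new bond in the drawing. Walk round the new ring and you pass C6, N2, N8, N3 and N5, then come back to C6. The right-hand structure has a five-membered ring of four nitrogens and one carbon, fused to the six-membered ring, and it carries no formal charges. Further bonds are part of the change: in the Kekulé form of the right-hand structure, C6-N2 has become double, and N2-N8 and C6-N5 have become single. None of the bonds of the trifluoromethoxy group is among those that change.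

The step drawn here, read from left to right, is an azide-tetrazole ring closure.

What is open here? How high does the path climb? Where on it does the transition state lie? Does the path run through a single stage or through several? And what does the right-hand end come to, set against the left-hand end?

You need two conventions to read what comes. Barriers are counted from the minimum at the reactant end of the path; unless something else is named they are given in electronic energy, in the gas phase, at B3LYP-D3(BJ)/def2-SVP. Also, by bond order is meant the Wiberg bond order in the IAO basis.

Now walk along the path. What is there to look at in the molecule? Keep your eye on one pair of atoms, N3 and N5, the pair that the drawing joins on the right, and on the bond order across the gap between them. In the calculation, at 50% of the stretch of the path in which the bonds change the electronic energy at B3LYP-D3(BJ)/def2-SVP in the gas phase is 25.9 kcal/mol above the minimum at the reactant end of the path, with N5-N3 at 1.92 Å (bond order 0.49).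

How high is the barrier? The climb comes out as a 25.9 kcal/mol barrier in electronic energy above the minimum at the reactant end of the path at B3LYP-D3(BJ)/def2-SVP in the gas phase, with a 25.0 kcal/mol barrier in electronic energy above the minimum at the reactant end of the path at ωB97M-V/def2-TZVP//B3LYP-D3(BJ)/def2-SVP in the gas phase beside it.

And where does the transition state stand? The transition state lies at 50% of the stretch of the path in which the bonds change. Judged by how far the bond changes have come, the transition state is central.

How many stages are there? The path has a single stage.

Go on along the path, and look at the same pair of atoms again: at 98% of the stretch of the path in which the bonds change the electronic energy at B3LYP-D3(BJ)/def2-SVP in the gas phase is 12.3 kcal/mol above the minimum at the reactant end of the path, with N5-N3 at 1.42 Å (bond order 1.11).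

Note this: the point at 98% of that stretch is not the path's end: its energy stands 4.1 kcal/mol above the minimum at the product end of the path. For the step as a whole the calculation gives an 8.2 kcal/mol reaction energy in electronic energy between the minima at the two ends of the path at B3LYP-D3(BJ)/def2-SVP in the gas phase.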